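What has to be looked at is this drawing: `CCS[C@@:9](C)([N@H+:2](Cc1cc2ccccc2[nH]1)[C@H](C)c1cccc(Br)c1)[O-:5].[O:4]=[c:8]1cccc[nH:1]1>>c1c(cccc1Br)[C@H]([N:2]([C@:9](C)(SCC)[OH:5])Cc1[nH]c2c(c1)cccc2)C.c1c[n:1][c:8](cc1)[OH:4]`. The forecaster thought at once of two protons relayed through the pyridone. It pictured the pyridone bridging the two charged sites of the substrate. The forecaster reasoned that separated charges on nearby centres would be strongly destabilised in the gas phase. It argued that neutralising them should release energy even after the cost of what it mistook for the less favourable tautomer; in the gas phase the free hydroxypyridine is in fact slightly more stable than the pyridone. The forecaster concluded that the remaining cost would lie in shifting the protons and in a slight reorganisation around N2. It expected the barrier to hold only that cost.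

The forecaster expected the two transfers to be concerted but asynchronous. It reasoned that O5 would supply the strongest driving force. It expected H1 to run ahead of H2. The forecaster argued that the release of energy should make the saddle point early. It also reasoned that the high basicity of O5 should pull H1 toward that oxygen. The forecaster inferred a nearly shared H1 tilted toward oxygen, with N1-H1 stretched and O5-H1 forming.

What can be read from the drawing with no calculation at all? The substrate carries a positive formal charge on N2, which bears H2, and a negative formal charge on O5, which is bonded to C9. In the pyridone, H1 is bonded to N1 and O4 is doubly bonded to C8. Two bonds form, O5-H1 and H2-O4, and two break, N2-H2 and N1-H1. What happens here is a proton relay by way of 2-pyridone that turns a zwitterionic tetrahedral adduct into the neutral one.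

Each expectation now needs a number, and a sceptic asks what kind of number it is. OrbMol v2 (a neural network potential) yielded both geometries and energies. The measure is gas-phase electronic energy, from the path's first minimum; at the reactant end the molecules form one complex.

What does the step return overall? The calculation arrives at a reaction energy that comes to -2.0 kcal/mol between the path's two minima, with the products together as one complex.

And how large is the barrier? The computed step comes out at a barrier of 5.6 kcal/mol. The blind guess of 3.0 kcal/mol for the barrier proved 2.6 kcal/mol too low. The start is one located arrangement of the partners, in one conformer, which need not be the lowest.

Where do the protons stand? That question needs the pictures side by side. In the reactants the computed structure has an N2-H2 separation of 1.04 Å at the path's start and N1-H1 measuring 1.04 Å at the path's start. In the products the structure shows O5-H1 of length 1.00 Å at the end of the path and H2-O4 measuring 0.99 Å at the path's product end.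

Between these two pictures lies the saddle point, and H2 is the proton to examine there. Its two distances are N2-H2 measuring 1.11 Å in the transition state and H2-O4 measuring 1.46 Å in the transition state.

Lengths alone leave open how much bonding remains, so a second measure is needed. Wiberg bond orders were computed with GFN2-xTB. For H2 the saddle point has a bond order of 0.67 for N2-H2 at the saddle and a bond order of 0.21 for H2-O4.

What about the bonds to the heavy atoms, which the drawing treats as plain single or double bonds? Here the transition state shows a bond order of 1.13 for C9-O5, a bond order of 0.84 for N2-C9 and a bond order of 1.37 for O4-C8.

That leaves H1. Its two bonds at the transition state carry a bond order of 0.53 for O5-H1 and a bond order of 0.34 for N1-H1.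

How long are those two bonds? On the oxygen side the computed structure has O5-H1 measuring 1.14 Å at the saddle point. The forecast of 1.17 Å for O5-H1 turned out 0.03 Å too long. On the nitrogen side the same structure has N1-H1 at 1.37 Å in the transition structure. The forecast of 1.30 Å for N1-H1 came out 0.07 Å too short. The potential was built to copy ωB97M-V/def2-TZVPD. A correction fitted to DFT on related steps lowered the energy of the saddle point by three tenths of a kcal/mol. Zero-point energy is left out of the electronic energies, while a hydrogen moves in this step.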